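`C/[C:1](C1CCCC1)=[S+:2]\[O-:9].FC(F)(F)[C:8]#[CH:6]`

Read off the structures as drawn, the carbon C1 of `C/[C:1](C1CCCC1)=[S+:2]\[O-:9]` carries a methyl group and a cyclopentyl ring, and a double bond joins it to the sulfur atom S2. S2 bears a formal positive charge and is bonded to O9, an oxygen with a formal negative charge. Across the C1-S2 double bond, the methyl group stands cis to O9 and the cyclopentyl ring trans to it. The cyclopentyl group is a saturated ring of five carbons, attached through one of them. The second molecule, `FC(F)(F)[C:8]#[CH:6]`, is a terminal alkyne. Its carbon C6 carries one hydrogen, its carbon C8 carries a trifluoromethyl group, and a triple bond joins the two.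

The whole change is written `C/[C:1](C1CCCC1)=[S+:2]\[O-:9].FC(F)(F)[C:8]#[CH:6]>>C[C@:1]1(C2CCCC2)[S:2][O:9][C:8](C(F)(F)F)=[CH:6]1`. Two bonds form in this one step: the new bond C1-C6 joins the substituted carbon of the first molecule to the hydrogen-bearing end of the alkyne, and the new bond O9-C8 joins the oxygen to the carbon with the trifluoromethyl group. C1-S2 drops to a single bond, and C6-C8 drops to a double bond.

The product, `C[C@@:1]1(C2CCCC2)[CH:6]=[C:8](C(F)(F)F)[O:9][S:2]1`, contains a new ring of five atoms in which sulfur and oxygen are neighbours. Going round this ring, C1 is bonded to S2, S2 to O9, O9 to C8, C8 to C6, and C6 back to C1. The formal charges of S2 and O9 are gone from the drawn product. The methyl group and the cyclopentyl ring both stay on C1, which now has four different substituents and is drawn with a defined configuration. C6 keeps its hydrogen, and the trifluoromethyl group stays on C8, the ring carbon bonded to O9.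

This reaction's class has a card, which rests on 43 reactions of our own computing; each is, as drawn, a 1,3-dipolar cycloaddition of a sulfine (a thiocarbonyl oxide) to an alkyne, and has a path that joins its two ends; all of them are computed here along the path that bonds the substituted carbon of the alkyne to the oxygen end of the dipole, and vary in the group trans to the oxygen on the thiocarbonyl S-oxide's methyl-bearing carbon and in the group on the triple bond. At ωB97M-V/def2-TZVP//B3LYP-D3(BJ)/def2-SVP in the gas phase, all energies are electronic; a barrier counts from the separated molecules. The card's barriers have a median of 21.2 kcal/mol; eight of ten lie between 18.5 kcal/mol and 23.8 kcal/mol. Tried on its own members, each left out in turn, the median of the others misses the calculated barrier by 1.7 kcal/mol on the mean; 60% of these estimates lie within two kcal/mol. For this reaction the estimate, the median of the other members, is 21.2 kcal/mol. Calculated, the barrier is 21.2 kcal/mol. That lies inside the span of the card's middle eight tenths. The estimate came out exactly right, to the tenth; the card's mean error is 1.7 kcal/mol. At the saddle point, for C1-C6 the card's middle eight tenths run from 2.06 Å to 2.26 Å, the card's estimate is 2.11 Å, the calculated length 2.25 Å; for O9-C8 the card's middle eight tenths run from 2.08 Å to 2.44 Å, the card's estimate is 2.28 Å, the calculated length 2.14 Å. The saddle point is early, judged by how far the bond changes have come.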